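Look with me at the reactant as drawn, `CC(=O)Oc1c[c:11]([O:4][CH2:6][CH:2]=[CH2:10])[cH:3][cH:7][cH:8]1`. It is a benzene ring with two oxygen substituents. C11 bears the ether oxygen O4, and O4 carries the allyl group: C6 is the methylene end on oxygen, C2 the inner alkene carbon, C10 the terminal methylene. Next to C11 stands C3, a ring carbon with one hydrogen, and the ring goes on through C7 and C8, each with one hydrogen as well. The acetoxy group stands on the ring carbon next to C8, and one unlabelled ring carbon links that carbon to C11. Count round the ring and you find the acetoxy carbon opposite C3.

Now the whole step on the board: `CC(=O)Oc1c[c:11]([O:4][CH2:6][CH:2]=[CH2:10])[cH:3][cH:7][cH:8]1>>CC(=O)OC1=C[C:11](=[O:4])[C@H:3]([CH2:10][CH:2]=[CH2:6])[CH:7]=[CH:8]1`. What has happened to the chain? On the right, C10 is bonded to C3, and O4 has lost its link to C6. So C3-C10 forms and O4-C6 breaks. The allyl group is now attached through its other end, and C6 is the terminal methylene. And the alkene inside the chain? C2-C10 drops to a single bond, and C6-C2 rises to a double bond.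

What about the oxygen? C11-O4 rises to a double bond, which makes O4 a ketone oxygen, and C3-C11 drops to a single bond. The ring is no longer a benzene ring. C3 bears its hydrogen and the allyl chain, C3-C7 drops to a single bond, and C7-C8 rises to a double bond. The product is a cyclohexadienone, with the acetoxy group on one of its two ring double bonds.

Where do the reacting atoms meet? At the saddle point C3, C11, O4, C6, C2 and C10 form a ring of six atoms in a boat shape, and C3-C7 and C7-C8 lie outside that ring. How high is the barrier of this step?

Each number in a solvent rests on single points at the gas-phase geometries, in electronic energy at B3LYP-D3(BJ)/def2-SVP, and is set against the gas phase; the barrier is counted from the minimum at the reactant end of the path; up to 0.5 kcal/mol counts as about the same. For this step the calculation gives a barrier of 36.6 kcal/mol in the gas phase. With the conductor-like model, acetonitrile lowers the barrier by 2.1 kcal/mol; toluene lowers it by 1.1 kcal/mol. With SMD, acetonitrile lowers the barrier by 1.6 kcal/mol; toluene lowers it by 0.8 kcal/mol. For each solvent the two continuum models, the conductor-like one and SMD, give barriers within 0.5 kcal/mol of each other. Charges are IAO charges. As drawn, the labelled atoms are the ring carbons C11, C3, C7 and C8, the ether oxygen O4 and the allyl carbons C6, C2 and C10; at them C3-C10 forms, O4-C6 breaks, C11-O4, C6-C2 and C7-C8 rise to double bonds, and C3-C11, C2-C10 and C3-C7 drop to single bonds. The labelled atoms bear 0.21 e more charge, whatever its sign, at the transition state than at the reactant end of the path. In every 100 steps computed alike whose labelled atoms bear over 0.10 e more charge, signs aside, at the transition state, acetonitrile in the conductor-like model lowers the barrier in 71, raises it in 9 and leaves it about the same in 20: this step belongs to the 71 with the lower barrier; in SMD acetonitrile lowers this step's barrier.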